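The forecaster could see the structures, the bonds that change, the level and the medium, and it could see no number from the calculation. The drawing in front of it was `C[CH2:9][OH:4].COC[C:2](c1ccccc1Cl)=[O:7]>>C[CH:9]=[O:4].COC[C@@H:2](c1ccccc1Cl)[OH:7]`. The step drawn here, read from left to right, is an uncatalysed transfer of two hydrogens from an alcohol to a carbonyl group. Partner A is `C[CH2:9][OH:4]`, which bears H4, O4, H9 and C9, and partner B is `COC[C:2](=[O:7])c1ccccc1Cl`, which bears C2 and O7. On that drawing the new bonds are H9-C2 and H4-O7, and the bonds that break are H9-C9 and O4-H4. C9-O4 rises to a double bond and C2-O7 drops to a single bond. The products as drawn are `CC=O` and `COC[C@H:2]([OH:7])c1ccccc1Cl`. C2 carries the chlorinated ring, the methoxymethyl group and O7.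

The forecaster reasoned that H9 would have to move onto an unactivated carbonyl with no metal or acid to polarise it. The forecaster thought that nothing on the drawing could hold the charge building up on O7. It reasoned that H4 would have to travel over a fairly long gap between the two oxygens. The forecaster judged an uncatalysed transfer of this kind to be costly. It expected the chlorinated ring and the methoxymethyl group to trim that cost only slightly. The step should be somewhat endothermic, since an aldehyde should be less stabilised than an aryl ketone. The forecaster pictured H9 close to midway between C9 and C2. It expected the breaking bond to C9 to be slightly longer than the forming bond to C2. The forecaster concluded that the transition state would be central.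

The first question for the calculation is how high the climb goes, and what follows is electronic energy at B3LYP-D3(BJ)/def2-SVP in the gas phase, with each barrier counted from the complex of the two partners, wherever nothing else is named. Starting from the structures of the calculation, one method gives a barrier of 31.3 kcal/mol above the complex of the two partners, in electronic energy at ωB97X-D/6-311+G(d,p)//B3LYP-D3(BJ)/def2-SVP in the gas phase. A second method arrives at a barrier of 31.1 kcal/mol above the complex of the two partners, in electronic energy at M06-2X/def2-TZVP//B3LYP-D3(BJ)/def2-SVP in the gas phase. A third comes to a barrier of 28.4 kcal/mol above the complex of the two partners, in electronic energy at B3LYP-D3(BJ)/def2-TZVP//B3LYP-D3(BJ)/def2-SVP in the gas phase. The series closes on a barrier of 26.5 kcal/mol above the complex of the two partners, in electronic energy at B3LYP-D3(BJ)/def2-SVP in the gas phase. The blind forecast of 40.0 kcal/mol for the barrier in electronic energy above the complex of the two partners at B3LYP-D3(BJ)/def2-SVP in the gas phase proved 13.5 kcal/mol too high.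

Two solvent models come next. The barrier, counted from the separated molecules, rises by 2.0 kcal/mol on the way from the gas phase into the SMD (solvation model based on density) continuum model of toluene, at B3LYP-D3(BJ)/def2-SVP, in electronic energy. The barrier, counted from the separated molecules, rises by 2.9 kcal/mol on the way from the gas phase into the SMD (solvation model based on density) continuum model of acetonitrile, at B3LYP-D3(BJ)/def2-SVP, in electronic energy.

What does it cost to bend each molecule into shape? The electronic distortion energy of partner B at B3LYP-D3(BJ)/def2-SVP in the gas phase, 15.9 kcal/mol, is smaller than that of partner A, 44.1 kcal/mol. The saddle point also holds an electronic interaction energy of -43.6 kcal/mol between the two distorted partners at the transition state at B3LYP-D3(BJ)/def2-SVP in the gas phase.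

Now the saddle point itself, a structure with a single imaginary frequency of 1480i cm-1. For the hydrogen passing between the two carbons, the optimised structure has an H9-C2 distance of 1.34 Å at the transition state. The forecast of 1.34 Å for H9-C2 proved exactly right, which counts as a hit. On the side of C9, the same structure has an H9-C9 distance of 1.36 Å. The forecast of 1.40 Å for H9-C9 proved 0.04 Å too long, which counts as a hit. The hydrogen passing between the two oxygens shows an H4-O7 distance of 1.22 Å and an O4-H4 distance of 1.16 Å. In the motion across the saddle, of the stretching of the four forming and breaking bonds in the imaginary mode, H4-O7 makes up 30%.

The last question is how far the bonds have come. The charges are IAO charges and the bond orders are of Wiberg's kind, in the IAO basis. Around the carbons the computed structure has an H9-C2 bond order of 0.47 at the transition state and an H9-C9 bond order of 0.45. Around the oxygens it has an H4-O7 bond order of 0.41 and an O4-H4 bond order of 0.47. The two carbon-oxygen bonds stand at a C9-O4 bond order of 1.30 and a C2-O7 bond order of 1.28. Over the four bonds that form and break, the four forming and breaking bonds have made 50% of their change in bond order on average. The same structure carries a synchronicity of 0.98 at the transition state. At the transition state, H9-C2, H4-O7, H9-C9 and O4-H4 are about equally far along. The blind forecast that the transition state would be central holds: the saddle point is central.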